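Which bonds have to be made and broken here, and between which named atoms? You read them off the reaction as drawn: `O=C1CC[CH:5]=[C:7]1Br.Fc1cc(F)cc([C:3](=[O:9])[O:6][OH:10])c1>>O=C1CC[C@H:5]2[C@:7]1(Br)[O:10]2.Fc1cc(F)cc([C:3]([OH:9])=[O:6])c1`. As drawn, from left to right, this step is an epoxidation of an alkene by a peracid (the Prilezhaev reaction).

Three bonds form: C5-O10, C7-O10 and H10-O9. Two break: O10-H10 and O10-O6. What are you looking at on the left? One molecule is `O=C1CC[CH:5]=[C:7]1Br`, a ketone in a five-membered ring, and its carbon-carbon double bond is C5-C7. C7 carries a bromine atom and is bonded to the carbonyl carbon; C5 carries one hydrogen and is bonded to a ring methylene. The other molecule is `[O:9]=[C:3]([O:6][OH:10])c1cc(F)cc(F)c1`, a benzene ring with two fluorine atoms, each meta to the ring carbon that bears C3. C3 is double-bonded to O9 and single-bonded to O6, O6 is bonded to O10, and O10 carries H10.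

Where does O10 end up? It passes from O6 to the alkene carbons, and C5-C7 drops to a single bond. On the right you find `O=C1CC[C@@H:5]2[O:10][C@:7]12Br`, an epoxide fused to the five-membered ketone ring. And H10? It passes from O10 to O9, C3-O9 drops to a single bond, and O6-C3 rises to a double bond. That gives the other product, `[O:6]=[C:3]([OH:9])c1cc(F)cc(F)c1`, a carboxylic acid in which O9 is the hydroxyl oxygen and O6 the carbonyl oxygen.

Each reaction energy is taken between the separate, relaxed molecules of the two sides; the geometries come from B3LYP-D3(BJ)/def2-SVP and stay the same at both levels; electronic energies in the gas phase are used throughout. This step's reaction energy is -48.8 kcal/mol at M06-2X/def2-TZVP and -46.5 kcal/mol at ωB97M-V/def2-TZVP; the shift is +2.3 kcal/mol. Over 503 counted steps of this class, the shift has its median at +3.1 kcal/mol; +2.5 kcal/mol to +3.8 kcal/mol holds eight of ten; this step is among those counted and lies under that span. For a further step in this class, the class's rule gives that step's reaction energy at ωB97M-V/def2-TZVP as the one at M06-2X/def2-TZVP plus 3.1 kcal/mol, with a margin of 0.7 kcal/mol, that span's farthest reach from its median; the margin is on the shift between the two levels alone, not on how accurate either level is. For this step the rule yields -48.8 kcal/mol plus 3.1 kcal/mol, that is -45.7 kcal/mol; the value computed at ωB97M-V/def2-TZVP is -46.5 kcal/mol; the two values lie 0.8 kcal/mol apart, outside the margin.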